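`CC[S:1]([CH2:2][CH3:3])=[N:7]C(=O)c1ccccc1F`

H3-N7 has to form, while H3-C3 and C2-S1 have to break, in `CC[S:1]([CH2:2][CH3:3])=[N:7]C(=O)c1ccccc1F>>[CH2:3]=[CH2:2].CC[S:1][NH:7]C(=O)c1ccccc1F`. As drawn, from left to right, this step is a syn elimination of a sulfilimine over five centres, the nitrogen taking the beta hydrogen, giving an alkene and a sulfenamide.

What is the reactant? It is the sulfilimine `CC[S:1]([CH2:2][CH3:3])=[N:7]C(=O)c1ccccc1F`, in which sulfur S1 carries two ethyl groups and a double bond to nitrogen N7. N7 bears no hydrogen here. Its other substituent is a benzoyl group, joined through the carbonyl carbon, and the benzene ring of that group carries a fluorine on the carbon next to the point of attachment.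

Which atoms react? One of the two ethyl groups supplies both carbons. Its methylene carbon C2 is bonded to S1. Its methyl carbon C3 carries three hydrogens, and H3 is one of them. C3 stands beta to S1, and the five centres are H3, C3, C2, S1 and N7.

What is new in the products? The alkene `[CH2:3]=[CH2:2]` is ethene, made of C2 and C3, and C3-C2 rises to a double bond. In the sulfenamide `CC[S:1][NH:7]C(=O)c1ccccc1F`, S1 has one ethyl group and a single bond to N7, and N7 now bears the former H3 beside the benzoyl group.

Both barriers start from the reactant at its lowest located minimum; B3LYP-D3(BJ)/def2-SVP, gas phase, is the level of geometries, harmonic frequencies and energies alike; in this class one molecule passes through the saddle point.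

Zero-point energy is what a molecule's vibrations keep at absolute zero; a barrier takes in its change from starting point to saddle point.

This step's barrier is 25.3 kcal/mol in electronic energy and 21.3 kcal/mol with zero-point energy: a correction of -4.0 kcal/mol.

95 steps counted for the class: a median correction of -3.7 kcal/mol, four in five between -3.9 kcal/mol and -3.5 kcal/mol; this step's correction lies under that range.

Expect a further step's barrier with zero-point energy to be its electronic barrier less 3.7 kcal/mol, with a margin of 0.2 kcal/mol, as in at least four of five counted steps of the class.

Checked on this step itself: 21.6 kcal/mol from the rule, 21.3 kcal/mol from the calculation, a distance of 0.3 kcal/mol, outside the margin. With the geometries unchanged, a better level, ωB97M-V/def2-TZVP, gives this step an electronic barrier of 35.5 kcal/mol.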